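A: The forecaster's first thought concerned the ring in `[C@@H]1(Nc2cc3c([nH]nc3)cc2)CCCN(C1)c1c(c[c:5]([cH:2][cH:6]1)[N+](=O)[O-])F.[CH3:9]>>c1c2c([nH]n1)ccc(N[C@H]1CN(C3[CH:6][C@@H:2]([C:5]([N+]([O-])=O)=CC=3F)[CH3:9])CCC1)c2`. It reasoned that the ring would trade its aromatic character for a carbon-carbon sigma bond.

B: In kind, the step is an addition of a small carbon radical to a carbon of a six-membered aromatic ring. What did the forecaster make of the energy balance?

A: It judged that the step should be clearly exothermic in electronic terms, and that the transition state should be early.

B: And the nitro group?

A: It reasoned that C2 would feel the nitro group on the neighbouring C5. It expected that group to delocalise the unpaired electron of the product and, in part, of the transition state. It assumed that the methyl radical would be weakly nucleophilic and would favour the electron-poor ring.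

B: Any opposing influence?

A: The forecaster thought the piperidine nitrogen should matter less, with a slight offset from making the ring richer.

B: How did it reach a free energy?

A: It reasoned from plain benzene, and it expected the nitro group to lower that electronic barrier. It thought that joining two species into one would add an entropy cost, which it mistakenly took to be partly offset by zero-point and thermal effects; zero-point energy in fact rises in such an addition and adds to the cost.

B: And the geometry?

A: The forecaster expected C2-C9 to be long at an early transition state.

B: What stands behind the calculated values?

A: Barriers count from the separated molecules, as gas-phase free energy (298 K and 1 atm, low modes treated after Grimme). The source of both geometries and energies is the neural network potential OrbMol v2.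

B: How large is the barrier?

A: The calculation finds an 18.3 kcal/mol barrier. The blind guess of 15.5 kcal/mol for the barrier turned out 2.8 kcal/mol too low. The barrier comes from one starting conformer.

B: And the two sides against each other?

A: This step has a reaction energy of -4.2 kcal/mol, between the isolated, relaxed molecules of both sides.

B: Now the structures. What of the ring bonds C2-C6 and C5-C2?

A: The ring carries C2-C6 of length 1.38 Å at the reactant end of the path and C5-C2 at 1.38 Å at the reactant end of the path. The saddle point shows a C2-C6 distance of 1.41 Å in the transition structure and C5-C2 at 1.40 Å at the transition state. Then come C2-C6 at 1.50 Å at the path's product end, C5-C2 at 1.49 Å at the product end and C2-C9 at 1.55 Å at the product end of the path.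

B: And the bond that forms, at the saddle point?

A: The computed structure shows C2-C9 at 2.21 Å at the saddle. The forecast of 2.31 Å for C2-C9 ended up 0.10 Å too long. The potential imitates ωB97M-V/def2-TZVPD. The energy of the separated reactants was raised by four tenths of a kcal/mol, to agree with DFT on similar steps.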